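`C/[CH:8]=[N+:9]1/CCC(=O)[N-:5]1.[CH2:3]=[O:1]`

Two bonds have to be made, C8-C3 and N5-O1, and the reaction as drawn is `C/[CH:8]=[N+:9]1/CCC(=O)[N-:5]1.[CH2:3]=[O:1]>>C[C@H:8]1[N:9]2CCC(=O)[N:5]2[O:1][CH2:3]1`. C8-N9 drops to a single bond, and C3-O1 drops to a single bond.

One partner, `C/C=[N+]1/CCC(=O)[N-]1`, contains a five-membered ring with two methylene groups and a carbonyl group. In its labelled form, `C/[CH:8]=[N+:9]1/CCC(=O)[N-:5]1`, N9 carries the formal positive charge and N5 the formal negative charge, and these two nitrogens are bonded to each other. N5 is also bonded to the carbonyl carbon. Outside the ring, N9 is double-bonded to C8, which carries a methyl group and one hydrogen. The other partner, `[CH2:3]=[O:1]`, is small: C3 is double-bonded to O1 and carries two hydrogens.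

In `C[C@H:8]1[N:9]2CCC(=O)[N:5]2[O:1][CH2:3]1` the formal charges are gone. C8 keeps its methyl group and is bonded to N9 and C3, while O1 links C3 to N5. The product contains two five-membered rings that share a nitrogen-nitrogen bond.

As drawn, from left to right, this step is a 1,3-dipolar cycloaddition of an azomethine imine to a carbonyl group. This way round is one of two ways in which these two partners could add; calculation alone does not settle which way such partners take in an experiment.

The drawings leave three matters open: where the transition state lies on this path, how high it stands, and whether the two new bonds change together or one after the other. The bond orders are of Wiberg's kind, in the IAO basis. For the energies, the level is B3LYP-D3(BJ)/def2-SVP in the gas phase, the energies are given in electronic energy and a barrier is counted from the complex of the two partners, unless something else is named.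

The atoms to look at are C8 with C3, where a carbon-carbon bond closes, and N5 with O1, where a nitrogen-oxygen bond closes. Along these two pairs, at 27% of the stretch of the path in which the bonds change, the electronic energy at B3LYP-D3(BJ)/def2-SVP in the gas phase is 19.1 kcal/mol above the complex of the two partners, with C8-C3 at 2.17 Å (bond order 0.25), N5-O1 at 2.37 Å (0.11).

Where does the transition state lie? The transition state lies at 56% of the stretch of the path in which the bonds change.

How high does it stand? The calculation has a barrier of 25.9 kcal/mol at B3LYP-D3(BJ)/def2-SVP in the gas phase, in electronic energy, above the complex of the two partners. Beside it stands a barrier of 27.4 kcal/mol at ωB97M-V/def2-TZVP//B3LYP-D3(BJ)/def2-SVP in the gas phase, in electronic energy, above the complex of the two partners.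

How far have the forming bonds come at that point? At the transition state the two forming bonds stand, on average, at 53% of their change in bond order; under 40% counts as early and over 60% as late, so it is central; the per cent of the stretch measures something else, the place on the way.

Do C8-C3 and N5-O1 change together or one after the other? Along the path N5-O1 lags behind C8-C3. In the computed path, C8-C3 has made half of its change by 42% of the stretch of the path in which the bonds change, and N5-O1 has made half of its change by 69% of that stretch. The path runs in one stage.

Then C8-C3 and N5-O1 once more: at 76% of the stretch of the path in which the bonds change, the electronic energy at B3LYP-D3(BJ)/def2-SVP in the gas phase is 25.1 kcal/mol above the complex of the two partners, with C8-C3 at 1.62 Å (bond order 0.86), N5-O1 at 1.91 Å (0.50).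

The path goes on beyond the point at 76% of that stretch: the energy there is still 3.0 kcal/mol above the minimum at the product end of the path. The step as a whole carries a 22.1 kcal/mol reaction energy at B3LYP-D3(BJ)/def2-SVP in the gas phase, in electronic energy, between the minima at the two ends of the path. B3LYP-D3(BJ)/def2-SVP puts this step's reaction energy too high: on the same geometries ωB97M-V/def2-TZVP gives +14.8 kcal/mol.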